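`Cc1ccc([C:3]#[C:8][CH2:6][N+:9](C)(C)[O-:2])cc1>>Cc1ccc([C:3](=[C:8]=[CH2:6])[O:2][N:9](C)C)cc1`

`C[N+:9](C)([O-:2])[CH2:6][C:8]#[C:3]c1ccc(C#N)cc1>>C[N:9](C)[O:2][C:3](c1ccc(C#N)cc1)=[C:8]=[CH2:6]`

The two reactions drawn here belong to one class: read from left to right, each is a [2,3] shift of propargylamine N-oxides to O-allenyl hydroxylamines.

The single change between the two structures is one group on the aromatic ring: the 4-methylphenyl member carries a methyl group there, the 4-cyanophenyl member a cyano group. Each reactant is a tertiary amine oxide. N9 bears two methyl groups and O2, with a formal positive charge on N9 and a formal negative charge on O2. N9 also bears the methylene carbon C6. C6 is bonded to C8, C8 is triple-bonded to C3, and C3 carries the aromatic ring.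

The bond changes are the same for both members. The new bond is C3-O2, and the bond that breaks is C6-N9. O2 keeps its bond to N9. C3-C8 is drawn as a triple bond on the left and a double bond on the right, and C8-C6 rises to a double bond.

The changed group sits on neither a reacting atom nor a neighbour of one. The aromatic ring is attached directly to C3, an atom that gains a bond, and the methyl or cyano group stands across that ring, opposite the carbon attached to C3.

Each product is an allene, with C3, C8 and C6 in a row and a terminal methylene at C6. C3 holds the aromatic ring and O2, and O2 is bonded to N9, now a neutral nitrogen with its two methyl groups.

Which barrier is the lower is said only for gaps over 1.0 kcal/mol; one set of geometries, from B3LYP-D3(BJ)/def2-SVP, serves both kinds of energy, and the harmonic frequencies come from there too; a barrier means, for both members, the height above the reactant at its lowest located minimum; all barriers here come from one level, B3LYP-D3(BJ)/def2-SVP, in the gas phase; zero-point-corrected means that the zero-point energy of the harmonic vibrations is added to the electronic energy.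

The 4-methylphenyl member comes to a barrier of 13.5 kcal/mol in electronic energy, the 4-cyanophenyl member to one of 11.2 kcal/mol; the 4-cyanophenyl member's is the lower by 2.3 kcal/mol.

For the 4-methylphenyl member the barrier in the zero-point-corrected energy is 11.8 kcal/mol, for the 4-cyanophenyl member it is 9.6 kcal/mol: the 4-cyanophenyl member has the lower barrier, by 2.2 kcal/mol.

The change from electronic energy to the zero-point-corrected energy moves the 4-methylphenyl member's barrier by -1.7 kcal/mol and the 4-cyanophenyl member's by -1.6 kcal/mol; the gap, the 4-cyanophenyl member's barrier less the 4-methylphenyl member's, goes from -2.3 kcal/mol to -2.2 kcal/mol: a move of 0.1 kcal/mol.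

Over 46 counted pairs, made of 36 reactions of this class, the median size of a barrier's move is 1.7 kcal/mol, that of a gap's move 0.1 kcal/mol; 0.1 kcal/mol or less is the move of eight gaps in ten; where the gap is called in electronic energy, in 18 pairs, the order holds in the zero-point-corrected energy in 16, turns in none and is too close to call in 2; the class's count takes in this pair too.

For a further pair of this class, the gap in electronic energy carries over to the zero-point-corrected energy as it is, within 0.1 kcal/mol in eight cases of ten; the barriers themselves move at least twice as far: 1.7 kcal/mol in the median against 0.1 kcal/mol; what is counted is what the change of the kind of energy does to a pair's gap, not the error of the harmonic treatment.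

For this pair the gap's move is 0.1 kcal/mol: within the 0.1 kcal/mol that covers eight cases of ten; and the order stands: the lower barrier is the 4-cyanophenyl member's in electronic energy and in the zero-point-corrected energy.

How often such an estimate holds was counted on some computed cases of the class; for further cases it may hold less often.

Outside that comparison, on the same geometries, the more reliable ωB97M-V/def2-TZVP gives electronic barriers of 23.5 kcal/mol for the 4-methylphenyl member and 20.0 kcal/mol for the 4-cyanophenyl member.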